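`O=c1o[cH:9][cH:5][cH:2][c:1]1Cl.c1coc([C:6]#[CH:4])n1>>O=C1O[C@H:9]2[CH:5]=[CH:2][C@:1]1(Cl)[C:6](c1ncco1)=[CH:4]2`

`O=c1o[cH:9][cH:5][cH:2][c:1]1C(F)(F)F.c1coc([C:6]#[CH:4])n1>>O=C1O[C@@H:9]2[CH:5]=[CH:2][C@@:1]1(C(F)(F)F)[C:6](c1ncco1)=[CH:4]2`

Each of the two reactions drawn here, read from left to right, is a Diels-Alder reaction of a 2-pyrone with an alkyne.

The chloro member and the trifluoromethyl member share one alkyne, a terminal alkyne whose C6 carries an oxazole ring, bonded through the carbon that lies between the ring's oxygen and nitrogen, and whose C4 carries a hydrogen. They also share the skeleton of the other partner: a pyrone, a six-membered ring of five carbons and one oxygen, with a carbonyl group on a carbon next to that oxygen. The ring runs from its oxygen through C9, C5, C2 and C1 to the carbonyl carbon, and C1 and C9 are the two ends of the diene. In both reactions two bonds form, C1-C6 and C9-C4, and no bond breaks as drawn. C1-C2 and C5-C9 each drop to a single bond, C2-C5 rises to a double bond, and C6-C4 goes from a triple to a double bond. The one group that is changed stands on C1: a chlorine atom in the chloro member and, attached through its carbon, a trifluoromethyl group in the trifluoromethyl member. It sits directly on an atom that gains a bond. Each product is a bridged bicyclic lactone. Its bridgeheads, C1 and C9, are linked by the carbonyl carbon and ring oxygen of the lactone, by the C2-C5 double bond and by the C6-C4 double bond, with the oxazole ring on C6.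

No lower barrier is named where the two lie within 1.0 kcal/mol; both kinds of energy rest on the geometries computed at B3LYP-D3(BJ)/def2-SVP, and the harmonic frequencies are computed there too; a barrier means, for both members, the height above the separated molecules; the level B3LYP-D3(BJ)/def2-SVP and the gas phase hold for every barrier here; a zero-point-corrected energy holds the electronic energy and the zero-point energy of the harmonic vibrations. For the chloro member the barrier in electronic energy is 14.9 kcal/mol, for the trifluoromethyl member it is 16.3 kcal/mol; the gap is 1.4 kcal/mol, and the lower barrier is the chloro member's. In the zero-point-corrected energy one finds a barrier of 15.4 kcal/mol for the chloro member and of 16.7 kcal/mol for the trifluoromethyl member; the gap is 1.3 kcal/mol, and the lower barrier is the chloro member's. Going from electronic energy to the zero-point-corrected energy, the barrier of the chloro member moves by +0.5 kcal/mol, that of the trifluoromethyl member by +0.4 kcal/mol; with its sign, as the trifluoromethyl member's barrier less the chloro member's, the gap reads +1.4 kcal/mol and then +1.3 kcal/mol: a move of 0.1 kcal/mol. Across 533 counted pairs of 315 reactions in this class, a gap moves by 0.2 kcal/mol in the median where a barrier moves by 0.7 kcal/mol (sizes alone), and by 0.3 kcal/mol or less in eight pairs of ten; 344 of the pairs have a gap that is called in electronic energy: in the zero-point-corrected energy the order is kept in 336 of these, turned round in none and too close to call in 8; this pair is among those counted. Should a further pair of this class come up, the gap in electronic energy carries over to the zero-point-corrected energy as it is, within 0.3 kcal/mol in eight cases of ten; against a gap's 0.2 kcal/mol, a barrier's own median move is 0.7 kcal/mol: twice as much or more; the 0.3 kcal/mol comes from the spread of the gaps' moves and holds nothing of the error of the harmonic treatment. The gap of this pair moves by 0.1 kcal/mol, which lies within the 0.3 kcal/mol of eight in ten; the order of the two holds, with the chloro member the lower in electronic energy as in the zero-point-corrected energy.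

How often such an estimate holds was counted on some computed cases of the class; for further cases it may hold less often.

B3LYP-D3(BJ)/def2-SVP puts the electronic barriers too low: on the same geometries ωB97M-V/def2-TZVP gives 22.1 kcal/mol for the chloro member and 24.4 kcal/mol for the trifluoromethyl member.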